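In `CCCC[S:2]C.C1C[CH:5]([Cl:3])C1>>CCCC[S@+:2](C)[CH:5]1CCC1.[Cl-:3]`, two bonds change: S2-C5 forms and C5-Cl3 breaks. As drawn, from left to right, this step is a bimolecular alkylation of a sulfide by an alkyl halide to a sulfonium salt. The sulfide `CCCC[S:2]C` carries a butyl group and a methyl group on its sulfur, and the alkyl halide `[Cl:3][CH:5]1CCC1` carries its chlorine on a four-membered carbon ring. Both enter as neutral molecules. On the product side, S2 holds three carbon groups and a positive formal charge in `CCCC[S@+](C)C1CCC1`, and Cl3 stands apart as the anion `[Cl-]`. One saddle point lies between these two ends. How high is it? And how many different numbers can rightly be quoted for that one height, once the kind of energy and the method are allowed to vary?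

As a convention, barriers are counted from the separated molecules; unless something else is named they are given in electronic energy, in a conductor-like polarizable continuum model of acetonitrile, at ωB97M-V/def2-TZVP//B3LYP-D3(BJ)/ma-def2-SVP (with p functions on hydrogen); the geometries were optimised in that medium too. For this step the calculation finds a barrier of 25.2 kcal/mol in electronic energy above the separated molecules at ωB97M-V/def2-TZVP//B3LYP-D3(BJ)/ma-def2-SVP (with p functions on hydrogen) in a conductor-like polarizable continuum model of acetonitrile. That number belongs to the bare electronic surface, and the further terms enter one at a time. Zero-point energy is the vibrational energy that a molecule retains even in its lowest vibrational state. Counting it, the saddle point has a barrier of 24.7 kcal/mol in electronic energy with zero-point energy above the separated molecules at ωB97M-V/def2-TZVP//B3LYP-D3(BJ)/ma-def2-SVP (with p functions on hydrogen) in a conductor-like polarizable continuum model of acetonitrile. Enthalpy is the next kind, with a barrier of 25.2 kcal/mol in enthalpy above the separated molecules at ωB97M-V/def2-TZVP//B3LYP-D3(BJ)/ma-def2-SVP (with p functions on hydrogen) in a conductor-like polarizable continuum model of acetonitrile. The move to free energy opens a further entry, and the step carries a barrier of 35.7 kcal/mol in free energy (harmonic, 1 atm) above the separated molecules at ωB97M-V/def2-TZVP//B3LYP-D3(BJ)/ma-def2-SVP (with p functions on hydrogen) in a conductor-like polarizable continuum model of acetonitrile. The low modes can be handled another way, and the treatment after Grimme yields a barrier of 36.9 kcal/mol in free energy (low modes after Grimme, 1 atm) above the separated molecules at ωB97M-V/def2-TZVP//B3LYP-D3(BJ)/ma-def2-SVP (with p functions on hydrogen) in a conductor-like polarizable continuum model of acetonitrile. The standard state is the last choice of this kind. The harmonic treatment then shows a barrier of 33.8 kcal/mol in free energy (harmonic, 1 M) above the separated molecules at ωB97M-V/def2-TZVP//B3LYP-D3(BJ)/ma-def2-SVP (with p functions on hydrogen) in a conductor-like polarizable continuum model of acetonitrile, and the Grimme treatment shows a barrier of 35.0 kcal/mol in free energy (low modes after Grimme, 1 M) above the separated molecules at ωB97M-V/def2-TZVP//B3LYP-D3(BJ)/ma-def2-SVP (with p functions on hydrogen) in a conductor-like polarizable continuum model of acetonitrile.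

A second axis leaves the structures untouched and changes only the method applied to them. Side by side, the barrier in electronic energy above the separated molecules in a conductor-like polarizable continuum model of acetonitrile, always with the saddle point and the minima on both sides as optimised at B3LYP-D3(BJ)/ma-def2-SVP (with p functions on hydrogen), comes to 16.2 kcal/mol at B3LYP-D3(BJ)/ma-def2-SVP (with p functions on hydrogen), 19.3 kcal/mol at B3LYP-D3(BJ)/def2-TZVP, 26.6 kcal/mol at M06-2X/def2-TZVP and 25.2 kcal/mol at ωB97M-V/def2-TZVP.

Where does the step lead? The step ends with a reaction energy in electronic energy between the minima at the two ends of the path at B3LYP-D3(BJ)/ma-def2-SVP (with p functions on hydrogen) in a conductor-like polarizable continuum model of acetonitrile that comes to -8.6 kcal/mol. The same step shows a reaction energy in electronic energy between the minima at the two ends of the path at ωB97M-V/def2-TZVP//B3LYP-D3(BJ)/ma-def2-SVP (with p functions on hydrogen) in a conductor-like polarizable continuum model of acetonitrile that comes to -5.0 kcal/mol.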